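`c1ccc(C[C:9]#[CH:8])nc1.C[S:7][OH:4]`

Notes to self, starting from what sits at the reacting atoms. On the alkyne, C8 is the terminal carbon and carries one hydrogen, while C9 carries a methylene group that ties it to a pyridine ring, at the ring carbon next to nitrogen. On the other partner, S7 carries a methyl group and O4, and O4 carries H4. The reaction as drawn: `c1ccc(C[C:9]#[CH:8])nc1.C[S:7][OH:4]>>C[S@@:7](/[CH:8]=[CH:9]/Cc1ccccn1)=[O:4]`.

As drawn, from left to right, this step is a syn addition of a sulfenic acid to an alkyne over five centres, giving the vinyl sulfoxide.

Two bonds form here, C9-H4 and C8-S7, and one breaks, O4-H4. H4 ends up on the internal alkyne carbon, and sulfur ends up on the terminal one. C9-C8 is drawn as a triple bond in the alkyne and as a double bond in the product. The sulfur-oxygen bond is drawn single in the acid and double in the product. What's new in the product: C8 bears S7 beside its own hydrogen, C9 bears the former H4 beside the methylene group, and S7 is a stereocentre bearing the methyl group, C8 and the doubly bonded O4.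

Electronic energies in the gas phase, barriers from the separated molecules; both levels on geometries from B3LYP-D3(BJ)/def2-SVP. +6.1 kcal/mol: by so much this step's barrier moves from B3LYP-D3(BJ)/def2-SVP, 10.8 kcal/mol, to ωB97M-V/def2-TZVP, 16.9 kcal/mol. Eight of ten of the 338 steps of its class computed alike show a move between +5.4 kcal/mol and +6.8 kcal/mol, with a median of +6.1 kcal/mol: this step lies inside that span. What carries over to a next step computed alike is the barrier at B3LYP-D3(BJ)/def2-SVP plus the class's median, with an allowance of 0.7 kcal/mol, as an estimate of the barrier at ωB97M-V/def2-TZVP: eight of ten or more of the counted steps lay inside. If nothing is added, this step's barrier at B3LYP-D3(BJ)/def2-SVP is 6.1 kcal/mol off the one at ωB97M-V/def2-TZVP; the sum comes to 16.9 kcal/mol with the median, 0.0 kcal/mol away: within the allowance. This step is itself among the 338 steps counted.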